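I begin with what the forecaster could see. It saw the two drawn structures, the list of bonds that change, and the method to be used. It saw no number from the calculation. I take the same view before I open anything else.

The reactant is `C[CH2:5][C:2](N)(O)[CH:4]=[C:8]=N`. The product is `[H]/N=[C:8](/[CH:4]=[C:2](/N)O)[CH2:5]C`. I read the labels. C5 is the methylene carbon of the ethyl group. In the reactant it is bonded to C2, which also bears an amino group and a hydroxyl group. C2 is bonded to C4, and C4 is doubly bonded to C8, which is doubly bonded to nitrogen. In the product the ethyl group sits on C8. So C5-C2 breaks. C5-C8 forms. C8-C4 drops to a single bond. C2-C4 rises to a double bond. The reacting atoms C5, C2, C4 and C8 make a ring of four atoms at the saddle point. That is all the drawing tells me.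

Now the forecast. The forecaster reasoned that the two lone-pair groups on C2 would steady the electron deficiency growing there as the ethyl carbon lets go. It reasoned that C8 would be the natural place to receive the migrating carbon with its electron pair. The forecaster thought that these two features should ease the shift. It also expected an awkward bridged arrangement with a weak partial bond on each side, and it thought that alkyl sigma bonds would be reluctant to migrate. The forecaster concluded that the barrier should reflect both considerations. For the geometry it expected two stretched partial bonds of fairly even length, with the forming one guessed a little longer than the breaking one. The forecaster judged that the transition state would be central.

I turn to the geometry at the saddle point. The calculation gives lengths of 2.42 Å for C5-C2 and 2.19 Å for C5-C8 at the transition state. Lengths alone are one view of it. I want the bond orders too, and I fix the terms: by bond order is meant the Wiberg bond order in the IAO basis, by charge the IAO charge, at B3LYP-D3(BJ)/def2-SVP on the data set's geometries. The calculation gives a C5-C2 bond order of 0.27 at the transition state and a C5-C8 bond order of 0.38. The two bonds of the carbon chain come next, with a C8-C4 bond order of 1.52 and a C2-C4 bond order of 1.09. On how far each of the two sigma bonds has come: C5-C2 has made 72% of its change in bond order, and C5-C8 has made 38% of its change in bond order. I set them side by side: C5-C2 is further along than C5-C8 at the transition state. As an average, the two forming and breaking bonds have made 55% of their change in bond order on average at the transition state. What do the charges look like? The calculation shows C5 with a charge of -0.43 e, C2 with a charge of 0.42 e and C8 with a charge of 0.23 e.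

Now I need energies, and a convention comes with them: what follows is electronic energy at B3LYP-D3/TZVP in the gas phase wherever nothing else is named, with each barrier counted from the reactant as the data set optimised it on its own. Bond orders and charges are ours, at B3LYP-D3(BJ)/def2-SVP on the geometries of the RGD1 data set; the energies are that set's own, at B3LYP-D3/TZVP; the set assigned the saddle point to this reaction with a trained classifier, and it reports no path followed from it at a DFT level. The data set lists this step in the opposite direction: the side told here as the reactant is the one that it lists as the product, and the barrier told here is counted from the data set's own energies of the saddle point and of that side.

How high is the saddle point? The calculation gives a barrier in electronic energy at B3LYP-D3/TZVP in the gas phase (above the reactant as the data set optimised it on its own) that comes to 63.8 kcal/mol. Where does the product lie? The calculation gives a reaction energy in electronic energy at B3LYP-D3/TZVP in the gas phase (between the molecules of the two sides, each as the data set optimised it on its own) that comes to -11.0 kcal/mol. For the way back it gives a reverse barrier of 74.9 kcal/mol in electronic energy at B3LYP-D3/TZVP in the gas phase (above the product as the data set optimised it on its own).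

I go through the forecast item by item. On the breaking bond: the blind forecast of 2.05 Å for C5-C2 at the transition state is 0.37 Å shorter than the calculated value. On the forming bond: the forecast of 2.15 Å for C5-C8 is 0.04 Å shorter than the calculated value and counts as a hit. On the position of the transition state: the blind forecast that the transition state would be central holds: the transition state is central. On the barrier: the blind forecast of 38.0 kcal/mol for the barrier in electronic energy at B3LYP-D3/TZVP in the gas phase (above the reactant as the data set optimised it on its own) lies 25.8 kcal/mol under the calculated value.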